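Which bonds are made and which are lost in the step `c1coc([C:6](COC/[CH:2]=[CH:1]/[CH:7]=[CH2:8])=[CH2:5])c1>>c1coc([C@@:6]23COC[C@@H:2]2[CH:1]=[CH:7][CH2:8][CH2:5]3)c1`? A furyl group sits on the reacting atom C6, attached through the ring carbon next to the furan oxygen, and the other alkene carbon, C5, is a methylene end. A chain of methylene, ether oxygen and methylene links C6 to C2, and C2 opens a conjugated diene that runs through C1 and C7 to the methylene end C8. The C1-C2 double bond is drawn trans. The step drawn here, read from left to right, is an intramolecular Diels-Alder reaction. The reactant is one open-chain ether with the furan as its only ring; the product `[CH:7]1=[CH:1][C@H:2]2COC[C@@:6]2(c2ccco2)[CH2:5][CH2:8]1` is one bicyclic ether that carries the furan as a substituent. Two new carbon-carbon bonds appear on the product side: C8-C5 forms between the two methylene ends, and C2-C6 forms between the atoms that the chain links. The C1-C2, C8-C7 and C5-C6 bonds each drop to a single bond, and C7-C1 rises to a double bond. The new bonds close a six-membered carbocycle of C2, C1, C7, C8, C5 and C6. The chain and C2-C6 close a five-membered ring holding the ether oxygen, and the two rings share C2-C6. C6 is quaternary in the product, with the furyl group on it, and C2 and C6 are both stereocentres.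

In this class one molecule becomes another; both reaction energies are differences between the reactant and the product, each at its lowest located minimum, product side less reactant side; the level is B3LYP-D3(BJ)/def2-SVP in the gas phase, for geometries and harmonic frequencies too; each species counts as an ideal gas at 1 atm, 298.15 K. This step's reaction energy: -31.3 kcal/mol in electronic energy, -24.8 kcal/mol in free energy; the correction is +6.5 kcal/mol. Zero-point energy and thermal enthalpy give +2.1 kcal/mol of the correction, the entropy term +4.4 kcal/mol. Over all 14,077 computed steps in which one molecule becomes another, whatever their class, none larger than 26 non-hydrogen atoms, around a median of 0.0 kcal/mol, four in five of the corrections lie from -1.7 kcal/mol to +2.8 kcal/mol; for any such step of a class not counted here the electronic reaction energy stands as the estimate; margin 2.8 kcal/mol. Counting this class alone, 360 steps give a median correction of +7.5 kcal/mol, four in five between +6.3 kcal/mol and +9.1 kcal/mol; this step's own correction lies inside that range. For a further step of the class: add 7.5 kcal/mol to its electronic reaction energy to obtain the one in free energy; margin 1.6 kcal/mol (how far that range reaches from its median); neither margin says how accurate a reaction energy is at this level: each measures the spread of the correction. This step by the coarser rule: -31.3 kcal/mol unchanged, against -24.8 kcal/mol from the calculation, a gap of 6.5 kcal/mol, outside that rule's margin of 2.8 kcal/mol. The class's rule on this step: -31.3 kcal/mol plus 7.5 kcal/mol gives -23.8 kcal/mol, 1.0 kcal/mol from the computed -24.8 kcal/mol, inside the class's margin of 1.6 kcal/mol; the nearer estimate is the class's.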